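How much does the barrier of this step differ from one level of theory to another?

Let us begin with the drawing, because everything else hangs on it: `C/[N:2]=[CH:5]/[N-:8][N+:6]#[C:7]c1cccc(C(F)(F)F)c1>>C[n:2]1[cH:5][n:8][n:6][c:7]1-c1cccc(C(F)(F)F)c1`. Look at the atoms that react. N2 carries a methyl group and is drawn double-bonded to C5, which carries one hydrogen. C7 carries a phenyl ring with a trifluoromethyl group in the meta position, and it is drawn triple-bonded to N6. N6 has the positive formal charge and its neighbour N8 the negative one. The chain runs N2, C5, N8, N6, C7, so joining its two ends closes a five-membered ring. The new bond is C7-N2. N8-C5 rises to a double bond, C5-N2 drops to a single bond, and N6-C7 drops from a triple to a double bond.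

The step drawn here, read from left to right, is a ring closure of an N-imidoyl nitrile imine to a 4H-1,2,4-triazole.

Now to your question. The saddle point and the minima on both sides were optimised at B3LYP-D3(BJ)/def2-SVP, and each other level is a single point on those geometries. For the energies that come now, the setting, unless another is named: electronic energy, B3LYP-D3(BJ)/def2-SVP, the gas phase, with a barrier measured from the reactant at its lowest located minimum. What does a change of basis set do to the barrier of this one saddle point? What does a change of functional do?

Begin with the level that changes the basis set alone: going from B3LYP-D3(BJ)/def2-SVP to B3LYP-D3(BJ)/def2-TZVP//B3LYP-D3(BJ)/def2-SVP, in electronic energy in the gas phase, moves the barrier, counted from the reactant at its lowest located minimum, by 0.0 kcal/mol: the two values count as about the same. The next level keeps that basis set and brings in another functional: going from B3LYP-D3(BJ)/def2-SVP to PBE0-D3(BJ)/def2-TZVP//B3LYP-D3(BJ)/def2-SVP, in electronic energy in the gas phase, moves the barrier, counted from the reactant at its lowest located minimum, by 0.0 kcal/mol: the two values count as about the same. The third level has a different functional and a different basis set again: going from B3LYP-D3(BJ)/def2-SVP to M06-2X/6-311+G(d,p)//B3LYP-D3(BJ)/def2-SVP, in electronic energy in the gas phase, moves the barrier, counted from the reactant at its lowest located minimum, by 0.7 kcal/mol: the two values count as about the same.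

Here are the barriers themselves, level by level. The geometry's own level gives a 5.7 kcal/mol barrier at B3LYP-D3(BJ)/def2-SVP in the gas phase, in electronic energy, above the reactant at its lowest located minimum. The first single point gives a 5.7 kcal/mol barrier at B3LYP-D3(BJ)/def2-TZVP//B3LYP-D3(BJ)/def2-SVP in the gas phase, in electronic energy, above the reactant at its lowest located minimum. The second gives a 5.7 kcal/mol barrier at PBE0-D3(BJ)/def2-TZVP//B3LYP-D3(BJ)/def2-SVP in the gas phase, in electronic energy, above the reactant at its lowest located minimum. The third gives a 6.4 kcal/mol barrier at M06-2X/6-311+G(d,p)//B3LYP-D3(BJ)/def2-SVP in the gas phase, in electronic energy, above the reactant at its lowest located minimum.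

Now the reaction energies, taken in the same order of levels. The geometry's own level gives a -53.1 kcal/mol reaction energy at B3LYP-D3(BJ)/def2-SVP in the gas phase, in electronic energy, between the reactant and the product, each at its lowest located minimum. The first single point gives a -51.3 kcal/mol reaction energy at B3LYP-D3(BJ)/def2-TZVP//B3LYP-D3(BJ)/def2-SVP in the gas phase, in electronic energy, between the reactant and the product, each at its lowest located minimum. The second gives a -57.9 kcal/mol reaction energy at PBE0-D3(BJ)/def2-TZVP//B3LYP-D3(BJ)/def2-SVP in the gas phase, in electronic energy, between the reactant and the product, each at its lowest located minimum. The third gives a -59.3 kcal/mol reaction energy at M06-2X/6-311+G(d,p)//B3LYP-D3(BJ)/def2-SVP in the gas phase, in electronic energy, between the reactant and the product, each at its lowest located minimum.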